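The diene `C/[CH:6]=[CH:7]/[CH:8]=[CH:3]/Cl` carries a chloro group on its terminal carbon C3 and a methyl group on the other terminus, C6; the diene `CO/[CH:3]=[CH:8]/[CH:7]=[CH:6]/C` has a methoxy group on C3 and the same methyl group on C6. The partner in both cases is the aldehyde `FC[CH:1]=[O:5]`, with a fluoromethyl group on the carbonyl carbon C1. The chloro member reacts as `C/[CH:6]=[CH:7]/[CH:8]=[CH:3]/Cl.FC[CH:1]=[O:5]>>C[C@H:6]1[CH:7]=[CH:8][C@@H:3](Cl)[C@H:1](CF)[O:5]1`. In both members C3-C1 and C6-O5 form, C3-C8, C7-C6 and C1-O5 drop to single bonds and C8-C7 rises to a double bond, so a ring of six atoms closes. The one change thus stands on a reacting atom: C3 gains a bond.

The forecaster reasoned that a methoxy group on a diene terminus would be a strong donor, and that it would raise the diene's highest occupied orbital and lower the barrier. A chloro group was expected to raise that level only slightly. The forecaster argued that the methoxy group would make C6 the more nucleophilic terminus, and that C3 would then be a poor match for the carbonyl carbon. The forecaster concluded that the methoxy diene would still have the lower barrier because its frontier orbital gap should be smaller, and that the mismatch would shrink this advantage.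

Unless something else is named, barriers are counted from the separated molecules and given in electronic energy, in the gas phase, at ωB97M-V/def2-TZVP//B3LYP-D3(BJ)/def2-SVP. The members are compared by their exo transition states, and the endo ones are left out. The blind forecast that the methoxy member would have the lower barrier does not hold: the barrier in electronic energy above the separated molecules at ωB97M-V/def2-TZVP//B3LYP-D3(BJ)/def2-SVP in the gas phase for the methoxy member, 25.8 kcal/mol, is higher than that for the chloro member, 21.0 kcal/mol. Put as a single difference, the barrier in electronic energy above the separated molecules at ωB97M-V/def2-TZVP//B3LYP-D3(BJ)/def2-SVP in the gas phase of the chloro member lies 4.8 kcal/mol below that of the methoxy member. As for the size of that difference, the blind forecast of 2.0 kcal/mol for the gap by which the methoxy member would lie below the other, both barriers taken in electronic energy above the separated molecules at ωB97M-V/def2-TZVP//B3LYP-D3(BJ)/def2-SVP in the gas phase, came out 6.8 kcal/mol too large.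

The transition states come next, and for them the bond orders are of Wiberg's kind, in the IAO basis and the charges are IAO charges, at B3LYP-D3(BJ)/def2-SVP. The transition state is central in both members. The group that varies stands on C3, and the bond to ask about now is C3-C1. At its varied end, the charge on C3 at the transition state of the chloro member, -0.17 e, is more negative than that at the transition state of the methoxy member, 0.05 e. Its partner in that bond, the carbonyl carbon, shows C1 with a charge of 0.14 e at the transition state of the chloro member and C1 with a charge of 0.12 e at the transition state of the methoxy member. Turning to C6-O5 and the overall progress of bond formation, the two members are about the same in the mean share of their change in bond order that the two forming bonds have made, the charge on C6 and the charge on O5, all at the transition state. The synchronicity at the transition state of the methoxy member, 0.94, is larger than that at the transition state of the chloro member, 0.88.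

The step ends at the ring `C[C@H]1C=C[C@@H](Cl)[C@H](CF)O1` for the chloro member and at `CO[C@@H]1C=C[C@H](C)O[C@H]1CF` for the methoxy member. Between these two end points and their starting molecules, the reaction energy in electronic energy between the separate, relaxed molecules of the two sides at ωB97M-V/def2-TZVP//B3LYP-D3(BJ)/def2-SVP in the gas phase for the chloro member, -30.7 kcal/mol, is lower than that for the methoxy member, -25.6 kcal/mol. With the method used for the geometries, the barrier in electronic energy above the separated molecules at B3LYP-D3(BJ)/def2-SVP in the gas phase for the chloro member, 14.1 kcal/mol, is lower than that for the methoxy member, 20.2 kcal/mol.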